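A: Look at what sits on the reacting atoms in `C[C:3](=[O:8])[N:1](C)[CH:9](C)C`. N1 carries a methyl group, the isopropyl carbon C9 and the acyl carbon C3. C3 carries a methyl group and a double bond to O8. C9 bears two methyl groups and one hydrogen.

B: And in the product `C/[C:3]([O:8][CH:9](C)C)=[N:1]\C`?

A: There the isopropyl group hangs on O8, and N1 has a double bond to C3. Between the two pictures C9-N1 breaks and C9-O8 forms. As drawn, N1-C3 rises to a double bond and C3-O8 drops to a single bond.

B: So the reacting atoms C9, N1, C3 and O8 make a ring of four atoms at the saddle point. What would one expect of it from the structures alone?

A: A forecaster who saw only the structures reasoned that C9 could not keep good bonding to both heteroatoms at once. It reasoned that the two methyl groups on C9 should let that carbon take up positive charge, while the remaining fragment would spread negative charge over N1, C3 and O8. The forecaster pictured something like a tight ion pair, so both changing bonds should be stretched to the same length.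

B: And on how far each bond has come?

A: The forecaster argued that the bond to nitrogen would have to be largely severed before oxygen could bond to C9. It therefore expected the breaking bond to be further along than the forming one.

B: Now the geometry itself. How long are the two bonds?

A: The calculation gives C9-O8 at 2.20 Å and C9-N1 at 2.31 Å at the transition state. On the forming bond: the forecast of 2.05 Å for C9-O8 is 0.15 Å shorter than the calculated value and counts as a hit. On the breaking bond: the forecast of 2.05 Å for C9-N1 is 0.26 Å shorter than the calculated value.

B: Lengths of bonds to different elements are awkward to set side by side. What do the bond orders say, and what kind are they?

A: A word on definitions: charges are IAO charges and bond orders are Wiberg bond orders in the IAO basis, at B3LYP-D3(BJ)/def2-SVP on the data set's geometries. The calculation gives a C9-O8 bond order of 0.31 at the transition state and a C9-N1 bond order of 0.34. On how far each has come: C9-O8 has made 34% of its change in bond order, and C9-N1 has made 65% of its change in bond order.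

B: That speaks to the comparison of the two.

A: On the two changing bonds: the blind forecast that C9-N1 would be further along than C9-O8 at the transition state holds: C9-N1 is further along than C9-O8 at the transition state. On the average: the two forming and breaking bonds have made 49% of their change in bond order on average at the transition state, and this is a central transition state.

B: What of the backbone between N1 and O8?

A: The calculation finds an N1-C3 bond order of 1.53 at the transition state and a C3-O8 bond order of 1.39.

B: Where does the charge sit in the ring?

A: The calculation puts 0.12 e on C9, with -0.38 e on N1 and -0.51 e on O8.

B: Then the height. What did the forecaster argue there?

A: The forecaster reasoned that the four-centre geometry and the severing of the bond to nitrogen would push the barrier up. It thought that the methyl groups on C9 would moderate it somewhat.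

B: Before any energy, the convention please.

A: On the convention: unless something else is named, an energy here is an electronic energy at B3LYP-D3/TZVP in the gas phase, and a barrier is counted from the reactant as the data set optimised it on its own. Bond orders and charges are ours, at B3LYP-D3(BJ)/def2-SVP on the geometries of the RGD1 data set; the energies are that set's own, at B3LYP-D3/TZVP; the set assigned the saddle point to this reaction with a trained classifier, and it reports no path followed from it at a DFT level. The calculation gives a 62.6 kcal/mol barrier in electronic energy at B3LYP-D3/TZVP in the gas phase (above the reactant as the data set optimised it on its own). On that barrier: the blind forecast of 47.0 kcal/mol for the barrier in electronic energy at B3LYP-D3/TZVP in the gas phase (above the reactant as the data set optimised it on its own) lies 15.6 kcal/mol under the calculated value.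

B: How do the two sides compare, and how high is the way back?

A: For the two sides the calculation gives a reaction energy in electronic energy at B3LYP-D3/TZVP in the gas phase (between the molecules of the two sides, each as the data set optimised it on its own) that comes to 14.7 kcal/mol. For the back reaction it gives a reverse barrier in electronic energy at B3LYP-D3/TZVP in the gas phase (above the product as the data set optimised it on its own) that comes to 47.9 kcal/mol.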